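Notes on one step. All the forecaster saw was the structures, the bonds that change, the level and the medium, with no number of the calculation in view.

The step as drawn: `CC[C:9](=O)[O:8]/[C:6](C)=[N:4]/c1ccc([N+](=O)[O-])cc1>>CC[C:9](=O)[N:4](c1ccc([N+](=O)[O-])cc1)[C:6](C)=[O:8]`

The step drawn here, read from left to right, is a Mumm rearrangement.

Reading the drawing: C9 is the carbonyl carbon of the propanoyl group, and in the reactant it is bound to O8. O8 is bound to C6, which carries a methyl group and a double bond to N4. N4 carries the para-nitrophenyl ring. In the product N4 is bound to the ring, to C6 and to C9, and C6 is a carbonyl carbon with O8 as its oxygen. So the propanoyl group moves from O8 to N4: N4-C9 forms and O8-C9 breaks, both at C9. C6-N4 drops to a single bond and C6-O8 rises to a double bond.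

Now the forecast. The forecaster pictured N4 attacking C9 with O8 letting go of that same carbon. It pictured N4, C6, O8 and C9 as a small ring at the saddle point. The forecaster reasoned that such a ring would leave awkward angles at C9 and N4. It reasoned as well that the lone pair on N4 would have to reach C9 from an awkward direction, and that this would cost energy even with a more stable product. The forecaster thought the para-nitrophenyl group would make N4 a weaker nucleophile and raise the barrier. It argued that the same group should also help carry the negative charge on the nitrogen side as O8 departed, a partial offset. From these the forecaster guessed one figure for the barrier. The forecaster assumed that both bonds at C9 would be partly made at the saddle point, with N4 still somewhat distant. It guessed one length for each of them. The forecaster concluded that the transition state should be central, because the step should release energy and both bonds should stand roughly midway.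

On to the energies. The setting, unless another is named: electronic energy, ωB97M-V/def2-TZVP//B3LYP-D3(BJ)/def2-SVP, the gas phase, with a barrier measured from the reactant at its lowest located minimum. Computed, the two ends of the step are separated by a reaction energy of -10.0 kcal/mol at ωB97M-V/def2-TZVP//B3LYP-D3(BJ)/def2-SVP in the gas phase, in electronic energy, between the reactant and the product, each at its lowest located minimum. How high is the saddle point? In the calculation the climb comes out as a barrier of 20.7 kcal/mol at ωB97M-V/def2-TZVP//B3LYP-D3(BJ)/def2-SVP in the gas phase, in electronic energy, above the reactant at its lowest located minimum. The blind forecast of 27.0 kcal/mol for the barrier in electronic energy above the reactant at its lowest located minimum at ωB97M-V/def2-TZVP//B3LYP-D3(BJ)/def2-SVP in the gas phase turned out 6.3 kcal/mol too high.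

Next, the geometry. For the forming bond, the optimised structures have N4-C9 measuring 1.43 Å at the product end of the path and N4-C9 measuring 1.92 Å at the transition state. The forecast of 1.95 Å for N4-C9 turned out 0.03 Å too long, which counts as a hit. On the breaking side the path has O8-C9 measuring 1.41 Å at the reactant end of the path and O8-C9 measuring 1.81 Å at the transition state. The forecast of 1.70 Å for O8-C9 turned out 0.11 Å too short, which counts as a hit.

Last question: how far have the bonds come? By bond order is meant the Wiberg bond order in the IAO basis, by charge the IAO charge, at B3LYP-D3(BJ)/def2-SVP. The computed saddle point shows N4-C9 with a bond order of 0.40 at the transition state and O8-C9 with a bond order of 0.44. Around C6 the picture has C6-O8 with a bond order of 1.36 and C6-N4 with a bond order of 1.45. As progress, N4-C9 stands at 37% of its change in bond order, and O8-C9 stands at 52% of its change in bond order. On average the two forming and breaking bonds stand at 45% of their change in bond order. The blind forecast that the transition state would be central holds: the transition state is central.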